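`COC[C:3]1=[CH:2][CH2:1][S:8](=O)(=O)[C@H:9]1c1ccccc1`

Read as drawn, the reactant has a methoxymethyl group on the ring carbon C3 and a phenyl group on the ring carbon C9, with C9 the one stereocentre of the molecule, and the step is `COC[C:3]1=[CH:2][CH2:1][S:8](=O)(=O)[C@H:9]1c1ccccc1>>COC/[C:3]([CH:2]=[CH2:1])=[CH:9]/c1ccccc1.O=[S:8]=O`. As drawn, from left to right, this step is a cheletropic loss of sulfur dioxide from a 3-sulfolene to a diene. The ring of the reactant has five atoms: C1, C2, C3, C9 and S8. S8 is the sulfur of a sulfonyl group, with two oxygens doubly bonded to it, and it is linked to two ring carbons, C1 and C9. C1 is a methylene carbon with two hydrogens, and C9 bears one hydrogen beside its phenyl group. The ring double bond joins C2 and C3: C2 bears one hydrogen, and C3 bears the methoxymethyl group, whose ether oxygen stands one carbon away from C3. C1 and C9 are the two allylic positions of the ring, one at each end of the C2-C3 double bond. Two bonds break in this step, C1-S8 and C9-S8, and S8 leaves with its two oxygens as sulfur dioxide. C1-C2 rises to a double bond, C3-C9 rises to a double bond, and C2-C3 drops to a single bond. The organic product is the open-chain diene `[CH2:1]=[CH:2]/[C:3](=[CH:9]\c1ccccc1)COC`, with a terminal methylene at C1 and a phenyl group on the alkene carbon C9; the stereocentre at C9 is gone, and the new C3-C9 double bond is drawn with a defined geometry. The second product is `O=S=O`. On geometries from B3LYP-D3(BJ)/def2-SVP throughout: electronic energies in the gas phase, with barriers from the reactant at its lowest located minimum. +5.5 kcal/mol: by so much this step's barrier moves from B3LYP-D3(BJ)/def2-SVP, 19.2 kcal/mol, to B3LYP-D3(BJ)/def2-TZVP, 24.7 kcal/mol. Its class, 477 steps computed alike, has a median of +5.2 kcal/mol for that change, with eight of ten from +3.7 kcal/mol to +6.3 kcal/mol: this step lies inside that span. In eight of ten or more of these steps the class's median, added to the barrier at B3LYP-D3(BJ)/def2-SVP, gave the barrier at B3LYP-D3(BJ)/def2-TZVP to within 1.5 kcal/mol: on a next step of the class computed alike allow for that much. For this step too the sum came within the allowance: 24.4 kcal/mol, 0.3 kcal/mol from its barrier at B3LYP-D3(BJ)/def2-TZVP. On the same geometries the more reliable ωB97M-V/def2-TZVP gives this step a barrier of 34.9 kcal/mol.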